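What happens to the bonds in `C=[C:1](/[C:3](N)=[CH:2]\C)[NH2:8]>>C=[C:1]1[C-:3](N)[C@H:2](C)[NH2+:8]1`, and how high is the barrier for that change?

Sorted by what happens to the bonds, this step stands with steps that start from one molecule, from a public data set, recomputed at one level, in which likewise a carbon-nitrogen bond forms and a carbon-carbon double bond becomes a single bond. The class takes in which changing bonds share an atom and leaves out all else in a structure; in size the members go up to 10 non-hydrogen atoms.

The bond to be made is N8-C2. The double bond C3-C2 drops to a single bond, and no bond is drawn as breaking. The reactant is an open-chain diene with five carbons in its chain. C1 carries a terminal methylene group by a double bond, the amino group whose nitrogen is N8, and a single bond to C3. C3 carries a second amino group and its double bond to C2. C2 carries one hydrogen and a methyl group. N8 bears two hydrogens and has C1 as its one carbon neighbour, and C2 stands three bonds away from it along the path through C1 and C3. The new bond closes a four-membered ring of N8, C1, C3 and C2. In the product, N8 carries a formal positive charge along with its two hydrogens, C3 carries a formal negative charge beside its amino group, and C2 is a stereocentre bearing its hydrogen and methyl group.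

Measured from the minimum at the reactant end of the path, the two barriers share one level, B3LYP-D3(BJ)/def2-SVP in the gas phase, which also gave geometries and harmonic frequencies; in this class one molecule passes through the saddle point. A barrier with zero-point energy is the electronic barrier plus the change in the energy that vibrations retain at absolute zero. A correction of -1.4 kcal/mol leads from this step's barrier of 71.0 kcal/mol in electronic energy to 69.6 kcal/mol with zero-point energy. Among 77 steps of this class the correction runs from -2.7 kcal/mol to -1.3 kcal/mol in four cases of five, with -2.0 kcal/mol as its median; the step told here lies inside that range. On a further step of the class take 2.0 kcal/mol off the electronic barrier and keep a margin of 0.7 kcal/mol: that held in at least four of five counted steps. The rule's answer for this step is 69.0 kcal/mol, the calculated barrier 69.6 kcal/mol; they part by 0.6 kcal/mol: inside the margin.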